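For the step `C[C:9](=[O:3])[CH:8]=[C:4]=[O:2].c1coc([C:7]#[CH:5])c1>>C[c:9]1[o:3][cH:5][c:7](-c2ccco2)[c:4](=[O:2])[cH:8]1`, how high is the barrier, how long are the two forming bonds at the transition state, and where on the path does that state stand?

The forecaster reasoned that the ketene carbon C4 would be the most electrophilic site of its molecule and the first atom to be engaged. As drawn, from left to right, this step is a [4+2] cycloaddition of an alpha-oxoketene with an alkyne to a 4H-pyran-4-one. Partner A is `C[C:9](=[O:3])[CH:8]=[C:4]=[O:2]`, which bears O2, O3, C4, C8 and C9, and partner B is `[CH:5]#[C:7]c1ccco1`, which bears C5 and C7. Two bonds form, O3-C5 and C4-C7. The product has a six-membered ring. In the drawn product O3-C9 drops to a single bond. C8-C4 drops to a single bond as well, C5-C7 drops from a triple to a double bond, and C9-C8 rises to a double bond.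

The four-atom unit of partner A meets the two alkyne carbons of partner B, and the furan ring stands on C7 while C5 carries a hydrogen. The forecaster reasoned that the furan ring would act as a strong donor and make the alkyne more nucleophilic. It expected the carbon-carbon bond C4-C7 to be the shorter of the two new bonds at the transition state. The forecaster reasoned that the ketone oxygen O3 would be a modest nucleophile and that C5 would lack any activation. O3-C5 was therefore expected to stay clearly longer.

For the barrier, the forecaster argued that the linear alkyne would have to bend and that the conjugated frame of partner A would have to distort too. It assumed that uniting two molecules would add an entropic cost to the free energy. The furan donor and the electrophilic C4 were expected to offset part of this cost, and the forecaster then guessed a single value for the barrier. The forecaster concluded that the transition state would be central, since it expected one new bond to be developed while the other stayed open and expected the reaction to be strongly exergonic.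

The calculation locates a saddle point with a single imaginary frequency of 449i cm-1, and the path has a single stage. Of the stretching of the two forming bonds in the imaginary mode, O3-C5 makes up 34%, and of the stretching of the two forming bonds in the imaginary mode, C4-C7 makes up 66%.

The lengths come next, beginning with the carbon-oxygen bond. The optimised saddle point has O3-C5 at 2.05 Å at the transition state, and the path ends with O3-C5 at 1.35 Å at the product end of the path. The blind forecast of 2.45 Å for O3-C5 at the transition state is 0.40 Å longer than the calculated value. The carbon-carbon bond is the second length to read. The same structure has C4-C7 at 2.17 Å, and the path ends with C4-C7 at 1.49 Å at the product end of the path. The blind forecast of 2.15 Å for C4-C7 at the transition state is 0.02 Å shorter than the calculated value and counts as a hit. The guess that C4-C7 would be the shorter of the two new bonds at the transition state does not hold: O3-C5 is the shorter.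

The question of height needs energies. For these, energies are given in free energy (harmonic, 1 M) at ωB97M-V/def2-TZVP//B3LYP-D3(BJ)/def2-SVP in the gas phase, unless something else is named, and a barrier is counted from the separated molecules. The step as a whole comes out with a reaction energy of -41.1 kcal/mol in free energy (harmonic, 1 M) between the separate, relaxed molecules of the two sides at ωB97M-V/def2-TZVP//B3LYP-D3(BJ)/def2-SVP in the gas phase. The climb to the saddle point can be split into what each molecule pays and what the pair gets back. The electronic distortion energy of partner A at B3LYP-D3(BJ)/def2-SVP in the gas phase, 14.8 kcal/mol, is larger than that of partner B, 12.2 kcal/mol. The 14.8 kcal/mol of electronic energy to distort partner A, the 12.2 kcal/mol of electronic energy to distort partner B and the electronic interaction energy of -10.7 kcal/mol between them add up to the barrier of 16.3 kcal/mol in electronic energy above the separated molecules at B3LYP-D3(BJ)/def2-SVP in the gas phase. The calculation arrives at a 35.5 kcal/mol barrier in free energy (harmonic, 1 M) above the separated molecules at ωB97M-V/def2-TZVP//B3LYP-D3(BJ)/def2-SVP in the gas phase. The blind forecast of 26.0 kcal/mol for the barrier in free energy (harmonic, 1 M) above the separated molecules at ωB97M-V/def2-TZVP//B3LYP-D3(BJ)/def2-SVP in the gas phase lies 9.5 kcal/mol under the calculated value.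

The last question is where the saddle point stands on the path, and bonding answers it. By bond order is meant the Wiberg bond order in the IAO basis, by charge the IAO charge, at B3LYP-D3(BJ)/def2-SVP. In the unit of partner A the calculation has an O3-C9 bond order of 1.56 at the transition state, a C9-C8 bond order of 1.25 and a C8-C4 bond order of 1.41. The alkyne of partner B has a C5-C7 bond order of 2.35. At the alkyne terminus the calculation sets C5 with a charge of -0.18 e at the reactant end of the path beside C5 with a charge of -0.06 e at the transition state. At the carbon bearing the furan ring it sets C7 with a charge of -0.05 e at the reactant end of the path beside C7 with a charge of -0.13 e at the transition state. For the new bonds, the bond order of O3-C5 at the transition state, 0.28, and that of C4-C7, 0.28, are about the same. O3-C5 has covered 25% of the way to its product bond order at the transition state, and C4-C7 has covered 27% of the way to its product bond order. On average the two forming bonds stand at 26% of their change in bond order. On the position of the saddle point, the blind forecast that the transition state would be central does not hold: the saddle point is early.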